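Student: What has to happen, bond by bond, in `CC(C)[N:4]=[N+:7]=[N-:6].c1coc(C[C:8]#[CH:3])n1>>CC(C)[n:4]1[n:7][n:6][cH:3][c:8]1Cc1ncco1`?

Tutor: Let us take it slowly. Two bonds have to be made, N4-C8 and N6-C3, and no link between two atoms is broken outright. Now read the partners. In `CC(C)[N:4]=[N+:7]=[N-:6]` the azide chain runs N4, N7, N6. N4 carries the isopropyl group, N7 in the middle carries the formal plus charge, and N6 carries the formal minus charge. In `c1coc(C[C:8]#[CH:3])n1` the alkyne carbons are C8 and C3. C8 carries the methylene group that leads to the oxazole ring, and C3 carries the hydrogen. In `CC(C)[n:4]1[n:7][n:6][cH:3][c:8]1Cc1ncco1` the atoms N4, N7, N6, C3 and C8 make up a ring of five atoms, and the isopropyl group on N4 stands next to the methylene group on C8. The drawing shows no formal charges there. N4-N7 and N7-N6 are drawn double in the azide, C8-C3 is drawn triple in the alkyne, and all three are ring bonds in the product. The oxazole ring is drawn alike on both sides.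

The step drawn here, read from left to right, is a 1,3-dipolar cycloaddition of an azide to an alkyne.

Two conventions hold for the rest of my answer. Throughout, energies are given in electronic energy at B3LYP-D3(BJ)/def2-SVP in the gas phase and a barrier is counted from the complex of the two partners, unless something else is named. For the atoms we are watching, by bond order is meant the Wiberg bond order in the IAO basis. Along the path the bonds change in one stage.

Now keep your eye on the pair N4 and C8 and on the pair N6 and C3. Once 4% of the stretch of the path in which the bonds change lies behind, the electronic energy at B3LYP-D3(BJ)/def2-SVP in the gas phase has come to 12.2 kcal/mol above the complex of the two partners; N4-C8 measures 2.45 Å (bond order 0.08), N6-C3 measures 2.47 Å (0.08).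

Where does the transition state lie? The transition state is reached at 31% of the stretch of the path in which the bonds change.

How high is it? The calculation finds an 18.7 kcal/mol barrier at B3LYP-D3(BJ)/def2-SVP in the gas phase, in electronic energy, above the complex of the two partners. Beside that stands a 22.8 kcal/mol barrier at ωB97M-V/def2-TZVP//B3LYP-D3(BJ)/def2-SVP in the gas phase, in electronic energy, above the complex of the two partners.

Is this transition state early or late? At the transition state the two forming bonds stand, on average, at 22% of their change in bond order; under 40% counts as early and over 60% as late, so it is early; the per cent of the stretch measures something else, the place on the way.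

Now look again at N4-C8 and N6-C3, this time beyond the transition state. Once 76% of the stretch of the path in which the bonds change lies behind, the electronic energy at B3LYP-D3(BJ)/def2-SVP in the gas phase has come to 22.0 kcal/mol below the complex of the two partners; N4-C8 measures 1.77 Å (bond order 0.87), N6-C3 measures 1.55 Å (1.06).

At 76% of that stretch the path is not yet at its end: the energy there lies 47.7 kcal/mol above the minimum at the product end of the path. In the calculation, the step as drawn has a -69.7 kcal/mol reaction energy at B3LYP-D3(BJ)/def2-SVP in the gas phase, in electronic energy, between the minima at the two ends of the path.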